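`CC(=O)OC[C:1]1=[C:3](C)[O:5][C:6](=[O:7])[C:4]1=[O:9]`

Let us look at what sits around the reacting atoms before anything moves. We have a five-membered ring on the board. C1 carries the acetoxymethyl group and is double-bonded to C3, which carries a methyl group and the ring oxygen O5. O5 is bonded to C6, a carbonyl carbon with O7, and C6 is bonded to C4, a carbonyl carbon with O9. C4 is bonded back to C1. We write the step as drawn: `CC(=O)OC[C:1]1=[C:3](C)[O:5][C:6](=[O:7])[C:4]1=[O:9]>>CC(=O)OC[C:1]([C:3](C)=[O:5])=[C:4]=[O:9].[C-:6]#[O+:7]`. As drawn, from left to right, this step is a loss of carbon monoxide from a furan-2,3-dione to an alpha-oxoketene.

So two bonds must break, O5-C6 and C6-C4, and C6 leaves with O7 as carbon monoxide. On the organic side, O5-C3 rises to a double bond, C4-C1 rises to a double bond, and C1-C3 drops to a single bond, while in the leaving fragment C6-O7 rises to a triple bond.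

How high is the climb, and where does it end? The forecaster reasoned that opening the ring should ease the barrier. It reasoned that a very stable leaving fragment should help as well. The forecaster thought that the methyl on C3 and the ring oxygen would stabilize the carbonyl forming at C3, but it was mistaken about the ring oxygen, which itself becomes the oxygen of that carbonyl. The forecaster expected the new ketene to cost energy against the ring carbonyl. It reasoned that the opened ring and the strong triple bond would largely pay that back. It reasoned that conjugation in the product would add to that repayment. The forecaster concluded that the products would lie above the reactant.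

Now we fix our convention: unless something else is named, an energy here is an electronic energy at ωB97M-V/def2-TZVP on geometries from B3LYP-D3(BJ)/def2-SVP in the gas phase, and a barrier is counted from the reactant at its lowest located minimum. For this saddle point the calculation gives a barrier in electronic energy above the reactant at its lowest located minimum at ωB97M-V/def2-TZVP//B3LYP-D3(BJ)/def2-SVP in the gas phase that comes to 30.5 kcal/mol. The blind forecast of 31.0 kcal/mol for the barrier in electronic energy above the reactant at its lowest located minimum at ωB97M-V/def2-TZVP//B3LYP-D3(BJ)/def2-SVP in the gas phase was 0.5 kcal/mol too high, which counts as a hit. Our second starting point gives a barrier in electronic energy above the minimum at the reactant end of the path at ωB97M-V/def2-TZVP//B3LYP-D3(BJ)/def2-SVP in the gas phase that comes to 30.5 kcal/mol.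

Next we keep the geometries and vary the method. The barrier in electronic energy above the reactant at its lowest located minimum in the gas phase, always with the saddle point and the minima on both sides as optimised at B3LYP-D3(BJ)/def2-SVP, comes to 31.2 kcal/mol at B3LYP-D3(BJ)/def2-SVP, 30.4 kcal/mol at B3LYP/6-31G(d), 29.7 kcal/mol at B3LYP-D3(BJ)/6-31G(d), 36.3 kcal/mol at ωB97X-D/def2-SVP and 30.5 kcal/mol at ωB97M-V/def2-TZVP. Taken one at a time against the geometry's own level, going from B3LYP-D3(BJ)/def2-SVP to B3LYP/6-31G(d)//B3LYP-D3(BJ)/def2-SVP, in electronic energy in the gas phase, moves the barrier, counted from the reactant at its lowest located minimum, by 0.7 kcal/mol, which counts as about the same. On the next line of the board, going from B3LYP-D3(BJ)/def2-SVP to B3LYP-D3(BJ)/6-31G(d)//B3LYP-D3(BJ)/def2-SVP, in electronic energy in the gas phase, lowers the barrier, counted from the reactant at its lowest located minimum, by 1.5 kcal/mol. Then going from B3LYP-D3(BJ)/def2-SVP to ωB97X-D/def2-SVP//B3LYP-D3(BJ)/def2-SVP, in electronic energy in the gas phase, raises the barrier, counted from the reactant at its lowest located minimum, by 5.1 kcal/mol.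

Last come the two solvents, each in two continuum models. Going from the gas phase to a conductor-like polarizable continuum model of acetonitrile at B3LYP-D3(BJ)/def2-SVP, in electronic energy, raises the barrier, counted from the reactant at its lowest located minimum, by 3.0 kcal/mol, and going from the gas phase to the SMD (solvation model based on density) continuum model of acetonitrile at B3LYP-D3(BJ)/def2-SVP, in electronic energy, raises the barrier, counted from the reactant at its lowest located minimum, by 4.3 kcal/mol. Beside these, going from the gas phase to a conductor-like polarizable continuum model of toluene at B3LYP-D3(BJ)/def2-SVP, in electronic energy, raises the barrier, counted from the reactant at its lowest located minimum, by 1.6 kcal/mol, and going from the gas phase to the SMD (solvation model based on density) continuum model of toluene at B3LYP-D3(BJ)/def2-SVP, in electronic energy, raises the barrier, counted from the reactant at its lowest located minimum, by 2.7 kcal/mol.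

That leaves where the step leads. The path ends at a reaction energy of 14.7 kcal/mol in electronic energy between the minima at the two ends of the path at ωB97M-V/def2-TZVP//B3LYP-D3(BJ)/def2-SVP in the gas phase. The geometry's own level gives a reaction energy of 20.9 kcal/mol in electronic energy between the minima at the two ends of the path at B3LYP-D3(BJ)/def2-SVP in the gas phase. The separate molecules give a reaction energy of 14.7 kcal/mol in electronic energy between the separate, relaxed molecules of the two sides at ωB97M-V/def2-TZVP//B3LYP-D3(BJ)/def2-SVP in the gas phase. The blind forecast of 4.0 kcal/mol for the reaction energy in electronic energy between the separate, relaxed molecules of the two sides at ωB97M-V/def2-TZVP//B3LYP-D3(BJ)/def2-SVP in the gas phase was 10.7 kcal/mol too low.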